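`Fc1ccc([C:2]#[N+:7][O-:3])cc1.COC(=O)[C:4]#[C:5]C(F)(F)F`

Bonds to make, bonds to break: what does this step ask for between C2, C4, O3 and C5? Start from the reaction as drawn: `Fc1ccc([C:2]#[N+:7][O-:3])cc1.COC(=O)[C:4]#[C:5]C(F)(F)F>>COC(=O)[c:4]1[c:2](-c2ccc(F)cc2)[n:7][o:3][c:5]1C(F)(F)F`. The step drawn here, read from left to right, is a 1,3-dipolar cycloaddition of a nitrile oxide to an alkyne.

Take the left side, one molecule at a time. What is the nitrile oxide? It is the chain C2, N7, O3, with a triple bond C2-N7, a formal plus charge on N7 and a formal minus charge on O3. C2 carries a benzene ring with fluorine in the para position. And the alkyne? Its triple bond is C4-C5, and you can tell its two ends apart: C4 carries the methyl ester group, C5 the trifluoromethyl group.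

Now the right side. What is new there? Two bonds form. C2-C4 joins the nitrile oxide carbon to the alkyne carbon with the ester group, and O3-C5 joins the nitrile oxide oxygen to the alkyne carbon with the trifluoromethyl group. What is gone? No bond breaks in the drawing: each pair of atoms bonded on the left is bonded on the right as well. The triple bonds of the left side are gone: C2-N7 and C4-C5 each stand as a ring bond in the product. The two formal charges are gone too. That product is one neutral molecule, an isoxazole, whose five-membered ring runs C2, N7, O3, C5, C4.

The comparison is of electronic energies in the gas phase; each reaction energy is taken between the separate, relaxed molecules of the two sides; both levels are run on one set of geometries, from B3LYP-D3(BJ)/def2-SVP. For this step the calculation gives a reaction energy of -75.9 kcal/mol at B3LYP/def2-SVP and of -84.5 kcal/mol at B3LYP-D3(BJ)/def2-SVP: a shift of -8.6 kcal/mol. For this class (231 counted steps), the same change of level shifts the reaction energy by -7.0 kcal/mol in the median, by -8.5 kcal/mol to -5.4 kcal/mol in eight of ten; this step, one of those counted, lies under that span. On a further step of the class, take 7.0 kcal/mol off the value at B3LYP/def2-SVP, and the result estimates that step's reaction energy at B3LYP-D3(BJ)/def2-SVP, give or take 1.6 kcal/mol (how far that span reaches from its median); the margin is on the shift between the two levels alone, not on how accurate either level is. Applied to this step, the rule turns -75.9 kcal/mol into -82.9 kcal/mol (less 7.0 kcal/mol); at B3LYP-D3(BJ)/def2-SVP the calculation gives -84.5 kcal/mol, 1.6 kcal/mol away, inside the margin; a step beyond the span's end nearer the median can still lie inside the margin, which is the span's longer side.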